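`CC(=O)[CH:7]=[N+:5]=[N-:2].O=C(C(F)(F)F)[C:6]1=[CH:8]CCC1`

The ring in which the bonds change holds five atoms: C7, N5, N2, C8 and C6. Which molecules bring them together? The reaction as drawn is `CC(=O)[CH:7]=[N+:5]=[N-:2].O=C(C(F)(F)F)[C:6]1=[CH:8]CCC1>>CC(=O)[C@@H:7]1[N:5]=[N:2][C@@H:8]2CCC[C@:6]12C(=O)C(F)(F)F`. The step drawn here, read from left to right, is a 1,3-dipolar cycloaddition of a diazo compound to an alkene.

Which atoms does each molecule supply? The diazo compound supplies a chain of three: C7 carries an acetyl group and one hydrogen, N5 stands in the middle and N2 at the end. The alkene supplies C6 and C8, two neighbours in a carbon ring of five atoms. C6 carries a ketone group that bears a trifluoromethyl group, and C8 carries one hydrogen.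

Which bonds have to change? Two bonds form, C7-C6 and N2-C8, and they close the new ring. C7-N5 drops to a single bond, and so does C6-C8. The product therefore has two rings of five atoms, fused along C6-C8.

How high is the saddle point on the way to that product? Here the level is ωB97M-V/def2-TZVP//B3LYP-D3(BJ)/def2-SVP in the gas phase, energies are told in electronic energy and a barrier is measured from the separated molecules, save where something else is named. This addition faces a 15.0 kcal/mol barrier above the separated molecules, in electronic energy at ωB97M-V/def2-TZVP//B3LYP-D3(BJ)/def2-SVP in the gas phase.

Does the same saddle point carry other numbers? With zero-point energy included, it stands at a 16.8 kcal/mol barrier above the separated molecules, in electronic energy with zero-point energy at ωB97M-V/def2-TZVP//B3LYP-D3(BJ)/def2-SVP in the gas phase. The next kind of energy is enthalpy, and there the calculation arrives at a 15.9 kcal/mol barrier above the separated molecules, in enthalpy at ωB97M-V/def2-TZVP//B3LYP-D3(BJ)/def2-SVP in the gas phase.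

What does free energy make of it? It is the thermodynamic price of reaching the saddle point at fixed temperature and pressure, the quantity that enters the rate constant of transition-state theory. For this addition it comes to a 31.9 kcal/mol barrier above the separated molecules, in free energy (harmonic, 1 atm) at ωB97M-V/def2-TZVP//B3LYP-D3(BJ)/def2-SVP in the gas phase.

How much hangs on the treatment of low modes and on the standard state? The Grimme treatment of the low modes gives a 31.8 kcal/mol barrier above the separated molecules, in free energy (low modes after Grimme, 1 atm) at ωB97M-V/def2-TZVP//B3LYP-D3(BJ)/def2-SVP in the gas phase. A change of standard state gives a 30.0 kcal/mol barrier above the separated molecules, in free energy (harmonic, 1 M) at ωB97M-V/def2-TZVP//B3LYP-D3(BJ)/def2-SVP in the gas phase. With both changes in place, the addition faces a 29.9 kcal/mol barrier above the separated molecules, in free energy (low modes after Grimme, 1 M) at ωB97M-V/def2-TZVP//B3LYP-D3(BJ)/def2-SVP in the gas phase.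

Where does the step lead once the ring has closed? The step shows a -16.8 kcal/mol reaction energy between the minima at the two ends of the path, in electronic energy at ωB97M-V/def2-TZVP//B3LYP-D3(BJ)/def2-SVP in the gas phase. The same path shows a -8.2 kcal/mol reaction energy between the minima at the two ends of the path, in electronic energy at B3LYP-D3(BJ)/def2-SVP in the gas phase.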